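`CC(C)/[CH:5]=[S+:1]/[O-:9].C[C:2](C(F)(F)F)=[CH2:3]>>CC(C)[C@@H:5]1[S:1][O:9][C@:2](C)(C(F)(F)F)[CH2:3]1`

`CC(C)/[CH:5]=[S+:1]/[O-:9].CC[C:2](C)=[CH2:3]>>CC[C@@:2]1(C)[O:9][S:1][C@@H:5](C(C)C)[CH2:3]1`

Read from left to right, both reactions drawn here are of one class: each is a 1,3-dipolar cycloaddition of a sulfine (a thiocarbonyl oxide) to an alkene.

Both reactions start from the same sulfine. C5 carries an isopropyl group and a hydrogen and is double-bonded to S1, and S1 carries O9, with a formal plus charge on S1 and a formal minus charge on O9. The alkene end is also the same in both: C3 is a bare methylene end, double-bonded to C2, and C2 carries a methyl group. Two bonds form, C5-C3 and O9-C2. C5-S1 drops to a single bond, and C3-C2 drops to a single bond. No atom leaves either molecule.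

The one group that is changed is the second substituent on C2: a trifluoromethyl group in the trifluoromethyl member, an ethyl group in the ethyl member. It therefore sits directly on a reacting atom, the alkene carbon that ends up bonded to O9.

Each product is a neutral five-membered ring running C5, S1, O9, C2, C3. The isopropyl group stays on C5, and C2 holds the methyl group and the changed group. Each product is drawn as one stereoisomer, with stereocentres at C5 and C2.

All barriers here are electronic energies in the gas phase; both members' barriers are counted from the separated molecules; gaps of 1.0 kcal/mol or less are left uncalled; both levels use one set of geometries, optimised at B3LYP-D3(BJ)/def2-SVP.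

At B3LYP-D3(BJ)/def2-SVP the calculation gives 6.9 kcal/mol for the trifluoromethyl member and 6.4 kcal/mol for the ethyl member, a gap of 0.5 kcal/mol: too close to call.

At ωB97M-V/def2-TZVP, the trifluoromethyl member has a barrier of 18.2 kcal/mol and the ethyl member one of 17.0 kcal/mol; between the two lies a gap of 1.2 kcal/mol, the ethyl member being the lower.

With the change of level the trifluoromethyl member's barrier moves by +11.3 kcal/mol and the ethyl member's by +10.6 kcal/mol; the gap, the ethyl member's barrier less the trifluoromethyl member's, goes from -0.5 kcal/mol to -1.2 kcal/mol: a move of 0.7 kcal/mol.

With 436 pairs of 356 reactions of this class counted, the sizes of the moves have these medians: 11.6 kcal/mol for a barrier, 0.7 kcal/mol for a gap; for eight of ten gaps the move is 1.1 kcal/mol or less; 297 of the pairs have a gap that is called at B3LYP-D3(BJ)/def2-SVP: at ωB97M-V/def2-TZVP the order is kept in 249 of these, turned round in none and too close to call in 48; this pair is one of those counted.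

If a further pair of this class is in question, the gap at ωB97M-V/def2-TZVP is estimated as the gap at B3LYP-D3(BJ)/def2-SVP, plus or minus 1.1 kcal/mol in eight cases of ten; a single barrier is another matter: its median move, 11.6 kcal/mol, is at least twice the gap's, 0.7 kcal/mol; what is counted is what the change of level does to a pair's gap, not the error of either level.

This pair's gap moves by 0.7 kcal/mol, within the allowance of 1.1 kcal/mol; the order of the two is too close to call at B3LYP-D3(BJ)/def2-SVP and called at ωB97M-V/def2-TZVP, with the ethyl member the lower.

How often such an estimate holds was counted on some computed cases of the class; for further cases it may hold less often.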